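In the step `CC[CH2:9][C:2]1([N+:6](C)(C)[O-:5])CCC1>>CC[CH:9]=[C:2]1CCC1.C[N:6](C)[OH:5]`, C2 belongs to a four-membered ring and carries N6. N6 bears two methyl groups and a formal positive charge, and O5, bonded to N6, bears a formal negative charge. C2 has no hydrogen of its own. C9, the neighbour of C2 outside the ring, carries an ethyl group and H9. As drawn, from left to right, this step is a Cope elimination. As drawn, H9-O5 forms, H9-C9 breaks and C2-N6 breaks, while C9-C2 rises to a double bond. The four-membered ring stays intact on the product side, and N6 keeps both methyl groups.

The forecaster reasoned that a fully substituted C2 should ease the barrier relative to a simple primary case, while a double bond exocyclic to the four-membered ring should add to it. It reasoned that oxygen should pay a good deal to take a proton from an ordinary alkyl carbon. The forecaster guessed a barrier from these factors. The forecaster reasoned that H9 should sit near the midpoint between C9 and O5 because carbon and oxygen would have roughly comparable affinity for it. It guessed a length for H9-O5 and a length for H9-C9 on that picture. The forecaster judged H9-C9 to be further along than H9-O5 because H9-C9 would be stretched proportionally more than H9-O5 would have shortened.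

What does the saddle point look like? The optimised structure there has lengths of 1.31 Å for H9-O5 and 1.29 Å for H9-C9 and 2.19 Å for C2-N6 at the transition state. The same path starts from H9-C9 measuring 1.10 Å at the reactant end of the path and C2-N6 measuring 1.56 Å. For the forming bond, the blind forecast of 1.24 Å for H9-O5 at the transition state came out 0.07 Å too short, which counts as a hit. The forecast of 1.36 Å for H9-C9 came out 0.07 Å too long, which counts as a hit.

How far has each bond come? Bond orders are Wiberg bond orders in the IAO basis and charges are IAO charges, at B3LYP-D3(BJ)/def2-SVP. The calculation assigns an H9-O5 bond order of 0.37 at the transition state and an H9-C9 bond order of 0.51. In terms of progress, H9-O5 has made 45% of its change in bond order, and H9-C9 has made 46% of its change in bond order. The blind forecast that H9-C9 would be further along than H9-O5 at the transition state does not hold: H9-C9 and H9-O5 are about equally far along at the transition state. Along the path H9-C9 and H9-O5 change together. The third bond shows a C2-N6 bond order of 0.35 at the transition state, and C2-N6 has made 60% of its change in bond order. Across C9-C2 the structure has a C9-C2 bond order of 1.30. The calculation places a charge of -0.72 e on O5 at the reactant end of the path and a charge of -0.50 e on O5 at the transition state. For nitrogen it places a charge of 0.27 e on N6 at the reactant end of the path and a charge of 0.09 e on N6 at the transition state. The path runs in one stage, and the transition state is central.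

How high is the climb to this point? What follows is electronic energy at ωB97M-V/def2-TZVP on geometries from B3LYP-D3(BJ)/def2-SVP in the gas phase, with each barrier counted from the reactant at its lowest located minimum, wherever nothing else is named. The calculation arrives at a barrier that comes to 32.1 kcal/mol in electronic energy above the reactant at its lowest located minimum at ωB97M-V/def2-TZVP//B3LYP-D3(BJ)/def2-SVP in the gas phase. The blind forecast of 29.0 kcal/mol for the barrier in electronic energy above the reactant at its lowest located minimum at ωB97M-V/def2-TZVP//B3LYP-D3(BJ)/def2-SVP in the gas phase came out 3.1 kcal/mol too low. Where does the step end? The two sides stand apart by a reaction energy of 8.8 kcal/mol in electronic energy between the separate, relaxed molecules of the two sides at ωB97M-V/def2-TZVP//B3LYP-D3(BJ)/def2-SVP in the gas phase.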